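Bonds to make and break in `C/[N+:3]([CH2-:4])=[CH:6]\c1ccc(F)cc1.CS[C:1]#[CH:9]>>CS[C:1]1=[CH:9][C@H:6](c2ccc(F)cc2)[N:3](C)[CH2:4]1`, by label: C6-C9 and C4-C1 form, and nothing on the drawing breaks. As drawn, from left to right, this step is a 1,3-dipolar cycloaddition of an azomethine ylide to an alkyne.

On the left stands the ylide, whose reacting atoms are C4, N3 and C6. C4 is a methylene end with a formal negative charge. N3 has the formal positive charge and carries a methyl group. C6 is doubly bonded to N3 and bears one hydrogen and a phenyl ring, with fluorine para to the ring's link to C6. The partner is a terminal alkyne, with C1 triply bonded to C9. C1 carries a sulfur atom that has a methyl group on it, and C9 carries one hydrogen.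

On the right stands one neutral molecule, built on a five-membered ring of four carbons and one nitrogen. Its ring order is N3, C4, C1, C9, C6, then back to N3. The ylide supplies three of these atoms and the alkyne the other two. C6-N3 drops to a single bond. C9-C1, triple on the left, is the double bond of the ring on the right. The formal charges on N3 and C4 are gone. C6 now has four different neighbours, namely hydrogen, the aryl ring, N3 and C9, and it is drawn as a stereocentre with a defined configuration.

Only the level of the energy changes: the geometries are those of B3LYP-D3(BJ)/def2-SVP; by reaction energy is meant the difference between the separate, relaxed molecules of the two sides; all energies are electronic energies in the gas phase. This step's reaction energy reads -79.6 kcal/mol at B3LYP/def2-SVP and -87.2 kcal/mol at B3LYP-D3(BJ)/def2-SVP; that is a shift of -7.6 kcal/mol. For this class (482 counted steps), the median shift is -7.4 kcal/mol and eight of ten fall between -9.2 kcal/mol and -6.0 kcal/mol; this step is among those counted and lies inside that span. Given a further step of the class, take 7.4 kcal/mol off the value at B3LYP/def2-SVP, and the result estimates its reaction energy at B3LYP-D3(BJ)/def2-SVP, usually to within 1.8 kcal/mol, as far as that span reaches from the median; such a margin covers the move from one level to the other and says nothing of the error left at the second. For this step the rule yields -79.6 kcal/mol less 7.4 kcal/mol, that is -87.0 kcal/mol, against -87.2 kcal/mol at B3LYP-D3(BJ)/def2-SVP, 0.2 kcal/mol away, inside the margin.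

How often such an estimate holds was counted on some computed cases of the class; for further cases it may hold less often.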